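What sits on the reacting atoms? In `O=[CH:5][O:8][CH2:4][CH:7]=O` the methylene carbon C4 bears two hydrogens, the ester oxygen O8 and the aldehyde carbon C7. O8 links C4 to the formate carbon C5. C5 and C7 each carry one hydrogen and a doubly bonded oxygen, so the molecule holds a formate ester at one end of the chain and an aldehyde at the other. The step as drawn is `O=[CH:5][O:8][CH2:4][CH:7]=O>>[O:8]=[CH2:4].O=[CH:5][CH:7]=O`.

In this step a carbon-carbon bond forms, a carbon-carbon bond breaks, a carbon-oxygen bond breaks and a carbon-oxygen single bond becomes a double bond; the steps of its class, steps that start from one molecule, taken from two public data sets and computed anew, all share this pattern of bonds between the same elements. The class takes in which changing bonds share an atom and leaves out all else in a structure; in size the members go up to 10 non-hydrogen atoms.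

Where do the reacting atoms stand in the chain? C5 and C7 lie at its two ends, with O8 and C4 between them, and they share no bond in the reactant.

Which bonds change? C5-C7 forms between those two ends. C4-C7 breaks, and C5-O8 breaks. C4-O8 rises to a double bond. At the saddle point the reacting atoms C5, O8, C4 and C7 form a ring of four atoms.

What is new in the products? One molecule gives two. `[CH2:4]=[O:8]` is formaldehyde, with C4 now bearing its two hydrogens and a double bond to O8. `O=[CH:5][CH:7]=O` is glyoxal, in which C5 and C7, each with its hydrogen and its doubly bonded oxygen, are bound to each other.

One level throughout, B3LYP-D3(BJ)/def2-SVP, gas phase, geometries and harmonic frequencies included; in this class one molecule passes through the saddle point; each barrier is taken from the minimum at the reactant end of the path. A barrier with zero-point energy is the electronic barrier plus the change in the energy that vibrations retain at absolute zero. For this step the calculation gives 88.0 kcal/mol in electronic energy and 84.4 kcal/mol with zero-point energy: its correction is -3.6 kcal/mol. Four in five of 101 counted steps of the class show a correction from -4.4 kcal/mol to -2.2 kcal/mol, median -3.2 kcal/mol; this step's correction lies inside that range. With 3.2 kcal/mol taken off, the electronic barrier met the barrier with zero-point energy within 1.2 kcal/mol in at least four of five counted steps; the same serves for a further step of the class. 88.0 kcal/mol less 3.2 kcal/mol leaves 84.8 kcal/mol; computed: 84.4 kcal/mol; the gap, 0.4 kcal/mol, lies inside the margin.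

How often such an estimate holds was counted on some computed cases of the class; for further cases it may hold less often.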